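Student: When I read about this reaction, what does "the barrier" actually mean, and which of the several numbers is it?

Tutor: Let us begin with the drawing, `c1coc(/[CH:8]=[CH:9]/[CH:1]=[CH2:4])c1.FC[CH:3]=[O:5]>>FC[C@@H:3]1[C@@H:8](c2ccco2)[CH:9]=[CH:1][CH2:4][O:5]1`. In the diene `[CH2:4]=[CH:1]/[CH:9]=[CH:8]/c1ccco1`, C8 carries a furan ring at one end of the four-carbon chain, and C4 at the other end is a methylene end. C9 and C1 lie between them. In the aldehyde `[O:5]=[CH:3]CF`, C3 is the carbonyl carbon with a fluoromethyl group on it, and O5 is the oxygen double-bonded to it.

Now look across to the product `FC[C@H:3]1[O:5][CH2:4][CH:1]=[CH:9][C@@H:8]1c1ccco1`. C8-C3 forms and C4-O5 forms, so two bonds form. The new ring holds six atoms: C3, C8, C9, C1, C4 and O5. C3 still bears the fluoromethyl group, and its neighbour C8 still bears the furan ring. C9-C1 rises to a double bond. C8-C9 drops to a single bond, C1-C4 drops to a single bond, and C3-O5 drops to a single bond.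

The step drawn here, read from left to right, is a hetero-Diels-Alder reaction of a diene with a heterodienophile.

At the transition state the reacting atoms form a ring of six, and its shape is exo.

Now your question can be put properly. How high is that saddle point? From what is the height counted? Which kind of energy is quoted, and from which level? How far does the number move when the level changes?

Let us name our choices. What follows is electronic energy at ωB97M-V/def2-TZVP on geometries from B3LYP-D3(BJ)/def2-SVP in the gas phase, with each barrier counted from the separated molecules, wherever nothing else is named.

For the saddle point of this step, the calculation finds a barrier of 27.3 kcal/mol in electronic energy above the separated molecules at ωB97M-V/def2-TZVP//B3LYP-D3(BJ)/def2-SVP in the gas phase.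

Now hold the structures still and change only the level. Keeping the structures of the saddle point and of the minima on both sides as B3LYP-D3(BJ)/def2-SVP gave them, the barrier in electronic energy above the separated molecules in the gas phase is 21.4 kcal/mol at B3LYP-D3(BJ)/def2-SVP, 21.1 kcal/mol at B3LYP-D3(BJ)/6-31G(d), 25.5 kcal/mol at M06-2X/6-311+G(d,p), 27.2 kcal/mol at M06-2X/def2-TZVP and 27.3 kcal/mol at ωB97M-V/def2-TZVP.

Each of those is a barrier of the one saddle point. Next, take the others one at a time against the level that supplied the geometries.

In the first comparison, from B3LYP-D3(BJ)/def2-SVP to B3LYP-D3(BJ)/6-31G(d)//B3LYP-D3(BJ)/def2-SVP the barrier, counted from the separated molecules, moves by 0.3 kcal/mol: the two values count as about the same; both barriers are in electronic energy in the gas phase.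

In the second comparison, from B3LYP-D3(BJ)/def2-SVP to M06-2X/6-311+G(d,p)//B3LYP-D3(BJ)/def2-SVP the barrier, counted from the separated molecules, rises by 4.1 kcal/mol; both barriers are in electronic energy in the gas phase.

In the third comparison, from B3LYP-D3(BJ)/def2-SVP to M06-2X/def2-TZVP//B3LYP-D3(BJ)/def2-SVP the barrier, counted from the separated molecules, rises by 5.8 kcal/mol; both barriers are in electronic energy in the gas phase.

Where does the step lead once the new ring stands?

The path shows a -18.2 kcal/mol reaction energy in electronic energy between the minima at the two ends of the path at B3LYP-D3(BJ)/def2-SVP in the gas phase.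

The step ends with a -23.1 kcal/mol reaction energy in electronic energy between the minima at the two ends of the path at ωB97M-V/def2-TZVP//B3LYP-D3(BJ)/def2-SVP in the gas phase.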